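`C[c:8]1nc[cH:4][n:9][n:1]1.OC[C:3]#[CH:7]`

C8-C7 and C4-C3 have to form and C8-N1 and N9-C4 have to break in `C[c:8]1nc[cH:4][n:9][n:1]1.OC[C:3]#[CH:7]>>C[c:8]1nc[cH:4][c:3](CO)[cH:7]1.[N:9]#[N:1]`. As drawn, from left to right, this step is a Diels-Alder reaction of a triazine or pyridazine with an alkyne in which dinitrogen leaves in the same kinetic step. From the saddle point the path followed at this level leads down to the aromatic ring and dinitrogen and passes the bicyclic adduct's geometry without stopping at a minimum. On the left stand `C[c:8]1nc[cH:4][n:9][n:1]1` and `[CH:7]#[C:3]CO`. The ring of `C[c:8]1nc[cH:4][n:9][n:1]1` is a triazine, an aromatic six-membered ring of three nitrogens and three carbons. N1 and N9 are neighbours in it, with N1 bonded to C8 and N9 bonded to C4. A third nitrogen, unlabelled, is bonded to C8, and an unlabelled ring carbon with its hydrogen links that nitrogen to C4. C8 carries a methyl group and C4 carries a hydrogen. The other molecule is a terminal alkyne: C7 is the end carbon and carries a hydrogen, while C3 carries a hydroxymethyl group. On the right stand `C[c:8]1[cH:7][c:3](CO)[cH:4]cn1` and `[N:9]#[N:1]`. The ring of `C[c:8]1[cH:7][c:3](CO)[cH:4]cn1` is a pyridine, six-membered with one nitrogen, built from C8, C7, C3, C4 and the unlabelled carbon and nitrogen of the triazine. C7 and C3 are ring neighbours there, in place of the triple bond between them on the left. The ring nitrogen lies opposite C3. N1 and N9 make up the dinitrogen, joined by a triple bond. All energies are electronic energies in the gas phase; both levels are run on one set of geometries, from B3LYP-D3(BJ)/def2-SVP; reaction energies are differences between the separate, relaxed molecules of the two sides. From B3LYP-D3(BJ)/def2-SVP to ωB97M-V/def2-TZVP this step's reaction energy goes from -99.6 kcal/mol to -100.9 kcal/mol, a shift of -1.3 kcal/mol. Within the class, over 156 counted steps, the shift has its median at -2.1 kcal/mol; -3.2 kcal/mol to -1.1 kcal/mol holds eight of ten; among those counted, this step lies inside that span. As to a further step of the class, the estimate of the reaction energy at ωB97M-V/def2-TZVP is the value at B3LYP-D3(BJ)/def2-SVP less 2.1 kcal/mol; the margin is 1.1 kcal/mol, as far as that span reaches from the median; it is the shift's spread that the margin measures: how near either level comes to the true value is another matter. On this step: -99.6 kcal/mol less 2.1 kcal/mol gives -101.7 kcal/mol, where ωB97M-V/def2-TZVP gives -100.9 kcal/mol; the difference, 0.8 kcal/mol, is inside the margin.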